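The bonds that have to be made and broken, named by their atom labels, can be read from the reaction as drawn: `C1CC1[NH+:5](C1CC1)[BH3-:4].[CH2:6]=[O:8]>>C1CC1[N:5](C1CC1)[BH2:4].[CH3:6][OH:8]`. The step drawn here, read from left to right, is a transfer of two hydrogens from an amine borane to a carbonyl group. Two bonds form, H5-O8 and H4-C6, and two break, H5-N5 and B4-H4. The amine borane, `[BH3-:4][NH+:5](C1CC1)C1CC1`, has a nitrogen, N5, with four bonds: one to each of two cyclopropyl groups, one to H5 and one to the boron atom B4. As drawn, N5 carries a formal positive charge and B4 a formal negative charge. B4 bears three hydrogens, and H4 is the one that leaves it. Each cyclopropyl group is a three-membered carbon ring attached through one of its carbons to N5, and none of its bonds stands among those that change. The partner, `[CH2:6]=[O:8]`, is formaldehyde: C6 carries two hydrogens and a double bond to O8, and neither atom bears a formal charge. The two hydrogens that travel start on different atoms of the amine borane, H5 on nitrogen and H4 on boron, and they end on different atoms of the carbonyl group, the former H5 on O8 and the former H4 on C6. C6-O8 drops to a single bond. The other two hydrogens on B4 and the two on C6 stay where they are drawn. The new molecules are methanol, `CO`, whose oxygen now bears H5, and `[BH2:4][N:5](C1CC1)C1CC1`, in which N5 has three bonds, B4 bears two hydrogens and the formal charges are gone.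

The geometries come from B3LYP-D3(BJ)/def2-SVP; the barriers, electronic energies in the gas phase, count from the complex of the two partners. At B3LYP-D3(BJ)/def2-SVP the saddle point lies 7.6 kcal/mol below the separated molecules and above the complex to which they first bind, 13.1 kcal/mol below them: the barriers here count from that complex. Keep basis-set superposition in mind: with a double-zeta basis, partners that sit close use each other's basis functions, so the complex and the saddle point both come out a few kcal/mol too low relative to the separated molecules. This step's barrier reads 5.5 kcal/mol at B3LYP-D3(BJ)/def2-SVP and 6.9 kcal/mol at B3LYP-D3(BJ)/def2-TZVP, a move by +1.4 kcal/mol. That move has a median of +1.4 kcal/mol in its class (155 steps computed alike) and runs from +0.7 kcal/mol to +1.9 kcal/mol in eight of ten: this step lies inside that span. What to allow for on a next step of this class computed alike: 0.7 kcal/mol around the barrier at B3LYP-D3(BJ)/def2-SVP with the class's median added, as in eight of ten or more of these steps. For this step the sum is 6.9 kcal/mol and the barrier at B3LYP-D3(BJ)/def2-TZVP 6.9 kcal/mol: 0.0 kcal/mol apart, within the allowance; without the median added the miss is 1.4 kcal/mol; this step is itself among the 155 steps counted.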